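Let us begin with the groups you can see on the reacting atoms, in the reaction as drawn: `C[N+:10](=[CH2:3])[CH-:2]/[CH:4]=[C:8](/c1ccc(C#N)cc1)[CH3:1]>>C[N:10]([CH3:3])/[CH:2]=[CH:4]\[C:8](c1ccc(C#N)cc1)=[CH2:1]`. As drawn, from left to right, this step is a [1,6] shift of hydrogen from a methyl group, cis to the dipole on the far carbon of the vinyl group, to the methylene end of a vinyl azomethine ylide, giving an N-methyl-1-aminodiene. What sits on the carbon that gives up the hydrogen? C1 is a methyl carbon: it carries H1 and two further hydrogens, and its one bond to a heavy atom goes to C8. C8 bears a phenyl ring with a cyano group para to it, and C8 has a double bond to C4. C4 carries one hydrogen and is bonded to C2. And what sits on the carbon that takes the hydrogen? C3 is a methylene carbon with a double bond to N10. N10 carries a formal positive charge and a methyl group, and its third bond goes to C2, a carbon with one hydrogen and a formal negative charge. Count along the chain from C1 to C3 and you pass C8, C4, C2 and N10. What is new in the product, `[CH2:1]=[C:8](/[CH:4]=[CH:2]\[N:10](C)[CH3:3])c1ccc(C#N)cc1`? It carries no formal charge, C3 is now a methyl group on N10, and C1 is now a terminal methylene on C8. Which bonds change? H1-C1 breaks and H1-C3 forms. C1-C8 rises to a double bond, and C8-C4 drops to a single bond. C4-C2 rises to a double bond, and N10-C3 drops to a single bond. Geometries from B3LYP-D3(BJ)/def2-SVP; on them electronic energies in the gas phase, barriers from the reactant at its lowest located minimum. The barrier of this step: 8.5 kcal/mol at M06-2X/def2-TZVP; 6.7 kcal/mol at ωB97M-V/def2-TZVP; the move, -1.8 kcal/mol. Computed alike, 127 steps of its class show a median move of -0.6 kcal/mol; eight of ten of those steps lie between -1.2 kcal/mol and 0.0 kcal/mol: this step lies under the lower end of that span. The ωB97M-V/def2-TZVP barrier of a next step computed alike is estimated from its M06-2X/def2-TZVP barrier by adding the class's median, and 0.6 kcal/mol is the allowance: it held in eight of ten or more of these steps. Left as they are, this step's two barriers are 1.8 kcal/mol apart; the sum comes to 7.9 kcal/mol with the median, 1.2 kcal/mol away: outside the allowance. This step is one of the 127 steps counted.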